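`C1[C@H](OC)CC[C@H](C1)NC(=O)[c:4]1n[nH]c[c:5]1[NH:8][C:3](=[O:7])[c:6]1n2c(cccc2)n[c:1]1C`

On one side of the amide, N8 bears a pyrazole ring through C5, and C4, the ring neighbour of C5, carries a carboxamide leading to a methoxycyclohexyl group. On the other side, the carbonyl carbon C3 bears a fused ring system through C6, in which a pyridine ring shares its nitrogen with an imidazole ring and C1 carries a methyl group. The whole molecule is `C1[C@H](OC)CC[C@H](C1)NC(=O)[c:4]1n[nH]c[c:5]1[NH:8][C:3](=[O:7])[c:6]1n2c(cccc2)n[c:1]1C`. The moving part is C3-N8, the bond between these aromatic groups. No bond forms or breaks: this is a rotation about the bond from carbon to nitrogen of an N-aryl amide. The atoms to follow are O7 on C3, and H8 and C5 on N8. OrbMol v2 (a neural network potential) yielded geometries and energies.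

The forecaster placed C5 on the O7 side at the start, the usual secondary amide arrangement, with H8 turned toward the carboxamide carbonyl on C4 in an internal hydrogen bond and the pyrazole hydrogen next to C5 touching O7 weakly. The final form, with H8 beside O7, was judged to lose that hydrogen bond, to press the pyrazole against the methylated fused ring and to force one ring out of plane, with the dipoles aligned worse. The forecaster then added the cost of this change in a plain anilide, the lost hydrogen bond and the crowding to reach a moderately uphill step. For the barrier, the reasoning was that the donation of the nitrogen lone pair into the carbonyl had to be broken, and that competition from the aryl ring and the electron-rich fused ring had already weakened it, which pointed to a moderate figure for a simple case. The hydrogen bond, largely gone at the perpendicular geometry, was then added on top. At the transition state, the forecaster had C3-N8 stretching as its partial double-bond character disappeared.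

Values are gas-phase electronic energy, measured from the starting form. The calculation yields a saddle point 16.8 kcal/mol above the start. One initial conformer lies behind the barrier. For the barrier the forecast was 19.0 kcal/mol, 2.2 kcal/mol too high. The step ends 8.1 kcal/mol above its start. That leaves a barrier of 8.7 kcal/mol for the way back. The guess for the end minus the start, 7.5 kcal/mol, was 0.6 kcal/mol too low. The potential stands in for ωB97M-V/def2-TZVPD. C5 and H8 trade places: C5 is on the side of O7 in the starting form, H8 in the final form. The torsion angle O7-C3-N8-H8 is about 175° in the starting form, 67° at the top of the barrier and about 10° in the final form. The torsion O7-C3-N8-C5 goes from about 0° in the starting form to -63° at the top of the barrier and to about -150° in the final form. At the top of the barrier C5 and H8 straddle the carbonyl plane and lean toward O7. In the starting form C3-N8 is 1.36 Å, at the top of the barrier 1.44 Å, in the final form 1.37 Å. For the axis at the saddle point the forecast stood at 1.43 Å, 0.01 Å too short. Nitrogen takes part in the motion as well: the angle sum at N8 is 360° in the starting form, about 340° at the top of the barrier and 357° in the final form. The twist about C5-N8 (zero when flat) reads about 30° at the top of the barrier, against about 5° in the starting form and about 5° in the final form. The group joined through C3-C6 turns as well. The departure from flat about C3-C6 goes from about 10° in the starting form to about 5° at the top of the barrier and to about 40° in the final form. Only one of the two paths over the top was computed.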